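Start with what you can read off the drawing, the groups on and next to the reacting atoms: `CCOC(=O)/[C:4]([CH:9]=[CH2:6])=[CH:2]/[CH:3]=[C:7]=O>>CCOC(=O)[C:4]1=[CH:9][CH2:6][C:7](=O)[CH:3]=[CH:2]1`. The step drawn here, read from left to right, is a six-electron ring closure of a dienylketene to a cyclohexa-2,4-dienone. Which atoms are the two reacting ends? C7 is the ketene carbon: it carries a double bond to oxygen and a double bond to C3, and it has no hydrogen. C6 is the methylene end of the vinyl group, with two hydrogens and a double bond to C9. What lies between those ends? C3, C2 and C9 each bear one hydrogen. C4 bears the ethyl ester group, and it is joined to C2 by a double bond and to C9 by a single bond. Which bond is new? C7-C6 forms and closes a ring of six carbons. And the bonds along the chain? C9-C6 drops to a single bond, C7-C3 drops to a single bond, and C2-C4 drops to a single bond. C3-C2 rises to a double bond, and C4-C9 rises to a double bond. In the product C7 is a ketone carbon and C6 a ring methylene. No structure was relaxed in a solvent model: each such model acts on the gas-phase geometries as they are; the level is B3LYP-D3(BJ)/def2-SVP throughout, and the kind of energy is electronic; a barrier is counted from the minimum at the reactant end of the path. From the gas phase to a conductor-like polarizable continuum model of toluene this step's barrier goes from 5.5 kcal/mol to 5.6 kcal/mol; that makes a shift of +0.1 kcal/mol. Across the 67 steps counted in this class, the shift of the barrier has -0.2 kcal/mol as its median and -0.3 kcal/mol to -0.1 kcal/mol as the span of eight in ten; this step is one of the counted; it lies above that span. Should a further step of the class come up, the estimate of the barrier in the conductor-like model of toluene is the value in the gas phase less 0.2 kcal/mol; that estimate has a margin of 0.1 kcal/mol, the span's greatest distance from the median; no error of a continuum model is in that margin, only the spread of the shift. Taking this step as the case, 5.5 kcal/mol less 0.2 kcal/mol is 5.3 kcal/mol, while the conductor-like model of toluene gives 5.6 kcal/mol; the gap, 0.3 kcal/mol, lies outside the margin; with nothing taken off the gap would be 0.1 kcal/mol: on this step the rule does worse than leaving the barrier as it is.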